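Student: Take `CO[C:5]([O:1][CH2:2][C:4](C1CCCC1)=[CH2:9])=[S:8]>>CO[C:5](=[O:1])[S:8][CH2:9][C:4](C1CCCC1)=[CH2:2]`. Which bonds change, what barrier does the calculation give, and what do I allow for on a next step of its class?

Tutor: The bond to make is S8-C9, and the bond to break is O1-C2. As drawn, from left to right, this step is a concerted [3,3] rearrangement of an O-allylic thiono compound to the S-allylic thiolo compound. In the reactant `[CH2:9]=[C:4]([CH2:2][O:1][C:5](=[S:8])OC)C1CCCC1`, C5 carries a methoxy group, a double bond to S8 and a single bond to O1. O1 is bonded to the methylene carbon C2, and C2 is bonded to C4. C4 bears a cyclopentyl group and a double bond to the terminal methylene carbon C9. Now look at what is new in the product `[CH2:2]=[C:4]([CH2:9][S:8][C:5](=[O:1])OC)C1CCCC1`. S8 bears C9, which is a methylene carbon joined to C4. C5-O1 rises to a double bond and S8-C5 drops to a single bond, leaving C5 as a carbonyl carbon with the methoxy group and S8 on it. C2-C4 rises to a double bond and C4-C9 drops to a single bond, leaving C2 as the terminal methylene carbon on C4.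

Electronic energies in the gas phase, barriers from the reactant at its lowest located minimum; both levels on geometries from B3LYP-D3(BJ)/def2-SVP. 25.9 kcal/mol at B3LYP-D3(BJ)/def2-SVP, 25.0 kcal/mol at B3LYP-D3(BJ)/def2-TZVP: this step's barrier moves by -0.9 kcal/mol between the two. For that change the class's median is -1.4 kcal/mol over 201 steps computed alike; eight of ten lie between -2.1 kcal/mol and -0.8 kcal/mol; this step lies inside that span. For a next step computed alike expect the barrier at B3LYP-D3(BJ)/def2-TZVP within 0.7 kcal/mol of its barrier at B3LYP-D3(BJ)/def2-SVP plus the class's median: of the steps counted, eight of ten or more bear that out. With nothing added this step's barriers at B3LYP-D3(BJ)/def2-SVP and at B3LYP-D3(BJ)/def2-TZVP lie 0.9 kcal/mol apart; once the median is added the distance is 0.5 kcal/mol (the sum: 24.5 kcal/mol): within the allowance. This step belongs to the 201 steps counted.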